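Which bonds have to be made and which changed in `COCc1ccc([C:3]#[N+:2][S-:4])cc1.[CH:9]#[CH:7]>>COCc1ccc(-[c:3]2[n:2][s:4][cH:7][cH:9]2)cc1`? Two bonds have to be made, C3-C9 and S4-C7, and both join the two molecules. Nothing has to break outright. C3-N2 and C9-C7 are triple bonds on the left and ring bonds on the right, so each of them has to give up bond order.

The left side has a chain of three atoms, C3, N2 and S4, with a formal positive charge on N2 and a formal negative charge on S4. The ends of that chain, C3 and S4, are the atoms that take up C9 and C7 of the alkyne. C3 carries the benzene ring with its methoxymethyl group on both sides of the arrow, and no bond of that group stands among the ones that change. Five atoms, C3, N2, S4, C7 and C9, make up the five-membered ring of the product.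

The step drawn here, read from left to right, is a 1,3-dipolar cycloaddition of a nitrile sulfide to an alkyne.

The saddle point of this step and the minima on both sides were optimised at B3LYP-D3(BJ)/def2-SVP, the geometry's own level. M06-2X/def2-TZVP and PBE0-D3(BJ)/def2-TZVP are single points on those same geometries. What does going to each of these two levels do to the barrier? What do the barriers themselves come to? And what becomes of the reaction energy?

Unless something else is named, an energy here is an electronic energy at B3LYP-D3(BJ)/def2-SVP in the gas phase, and a barrier is counted from the separated molecules.

Begin with the shifts, taking the levels one functional after another. Set against B3LYP-D3(BJ)/def2-SVP, M06-2X/def2-TZVP//B3LYP-D3(BJ)/def2-SVP raises the barrier, counted from the separated molecules, by 5.3 kcal/mol, both in electronic energy in the gas phase. For the remaining level, set against B3LYP-D3(BJ)/def2-SVP, PBE0-D3(BJ)/def2-TZVP//B3LYP-D3(BJ)/def2-SVP moves the barrier, counted from the separated molecules, by 0.7 kcal/mol, which counts as about the same, both in electronic energy in the gas phase.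

With the shifts settled, the barrier heights themselves can stand side by side, the geometry's own level opening the list and the two single-point levels coming then in the same order as before. On the geometries optimised at B3LYP-D3(BJ)/def2-SVP, the saddle point's and those of the minima on both sides, the barrier in electronic energy above the separated molecules in the gas phase comes to 6.6 kcal/mol at B3LYP-D3(BJ)/def2-SVP, 11.8 kcal/mol at M06-2X/def2-TZVP and 7.3 kcal/mol at PBE0-D3(BJ)/def2-TZVP.

One question remains, the energy between the two sides of the arrow, the two molecules on the left against the ring compound on the right. The calculation arrives at a -82.2 kcal/mol reaction energy in electronic energy between the separate, relaxed molecules of the two sides at B3LYP-D3(BJ)/def2-SVP in the gas phase. Beside it stands a -82.0 kcal/mol reaction energy in electronic energy between the separate, relaxed molecules of the two sides at M06-2X/def2-TZVP//B3LYP-D3(BJ)/def2-SVP in the gas phase. The last number for this step is a -92.2 kcal/mol reaction energy in electronic energy between the separate, relaxed molecules of the two sides at PBE0-D3(BJ)/def2-TZVP//B3LYP-D3(BJ)/def2-SVP in the gas phase.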